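How far apart do two kinds of calculation put the barrier of this ring opening, and what do I allow for on a next step of its class?

Start with the groups as drawn in `C=[C:7]1[C-:3](O)[C@H:2](C)[N@H+:1]1N>>C=[C:7](/[C:3](O)=[CH:2]\C)[NH:1]N`: C2 carries a methyl group and a hydrogen, C3 carries a hydroxyl group and the formal negative charge, N1 carries an amino group, a hydrogen and the formal positive charge, and C7 carries a methylene end through a double bond. The steps of one class all share one pattern of changing bonds between the same elements; in this step a carbon-nitrogen bond breaks and a carbon-carbon single bond becomes a double bond; the members are steps that start from one molecule, taken from a public data set and computed anew. For the class it counts which bonds change and which of them share an atom, nothing else in the molecule; no member has more than 10 non-hydrogen atoms.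

The reactant is a four-membered ring of N1, C2, C3 and C7, with three carbons and one nitrogen; N1 is bonded to both C2 and C7. In the step, N1-C2 breaks and the ring opens. C3-C2 rises to a double bond. The product is an uncharged open chain with two carbon-carbon double bonds on neighbouring carbons, and what is new in it is the double bond between C3 and C2. C3 now bears its hydroxyl group on that double bond, C2 bears its hydrogen and methyl group as an alkene carbon, and N1, now a neutral nitrogen with one hydrogen and the amino group, hangs from C7 alone.

Electronic energies in the gas phase, barriers from the minimum at the reactant end of the path; both levels on geometries from B3LYP-D3(BJ)/def2-SVP. Between M06-2X/def2-TZVP and ωB97M-V/def2-TZVP this step's barrier moves by -0.1 kcal/mol: from 15.0 kcal/mol to 14.9 kcal/mol. For that change the class's median is -0.9 kcal/mol over 87 steps computed alike; eight of ten lie between -1.5 kcal/mol and -0.3 kcal/mol; this step lies over the upper end of that span. Take the barrier at M06-2X/def2-TZVP of a next step computed alike and add the median of its class; the barrier at ωB97M-V/def2-TZVP should lie within 0.6 kcal/mol of that: of the steps counted, eight of ten or more bear that out. Left as it stands, this step's 15.0 kcal/mol at M06-2X/def2-TZVP lies 0.1 kcal/mol from its barrier at ωB97M-V/def2-TZVP; with the median added the sum reads 14.1 kcal/mol and misses by 0.8 kcal/mol: outside the allowance; here the barrier at M06-2X/def2-TZVP taken as it is lies nearer than the sum. This step is itself among the 87 steps counted.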